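`C[B:1](C)[C@H:8]1[CH:4]=[CH:7][CH:3]=[C:6]1c1ccncc1`

Look at the drawing first. A dimethylboryl group sits on C8, a ring carbon that also carries a hydrogen. C8 has two ring neighbours: C6, which bears the pyridyl group, and C4, which carries a hydrogen. Here is the step: `C[B:1](C)[C@H:8]1[CH:4]=[CH:7][CH:3]=[C:6]1c1ccncc1>>C[B:1](C)[C@@H:4]1[CH:8]=[C:6](c2ccncc2)[CH:3]=[CH:7]1`. What must change between the two sides? B1-C4 forms and B1-C8 breaks. C8-C6 and C7-C3 each rise to a double bond, while C4-C7 and C3-C6 each drop to a single bond. The step drawn here, read from left to right, is a [1,5]-sigmatropic shift of a boryl group around a cyclopentadiene ring.

What would you expect from the structures alone? The forecaster reasoned that the empty p orbital on boron would receive the ring electrons. It pictured a bridged structure with boron over both carbons. The forecaster expected an easy shift with a low barrier.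

And the two ends of the step? The forecaster reasoned that the reactant would gain from C6 standing at the end of the diene, with better conjugation to the pyridyl group. It also thought that the carbon-boron bond next to C6 would stabilise the reactant. The forecaster assumed that the product would gain from boron standing further from the pyridyl group. The forecaster judged that these effects would nearly cancel, and that the product would lie very slightly above the reactant.

So how high is the climb? Energies are given in electronic energy at ωB97M-V/def2-TZVP//B3LYP-D3(BJ)/def2-SVP in the gas phase, unless something else is named, and a barrier is counted from the reactant at its lowest located minimum. The calculation finds a barrier in electronic energy above the reactant at its lowest located minimum at ωB97M-V/def2-TZVP//B3LYP-D3(BJ)/def2-SVP in the gas phase that comes to 4.2 kcal/mol. The blind forecast of 13.0 kcal/mol for the barrier in electronic energy above the reactant at its lowest located minimum at ωB97M-V/def2-TZVP//B3LYP-D3(BJ)/def2-SVP in the gas phase was 8.8 kcal/mol too high.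

Now go from one kind of energy to the next. Your first stop is a barrier in electronic energy with zero-point energy above the reactant at its lowest located minimum at ωB97M-V/def2-TZVP//B3LYP-D3(BJ)/def2-SVP in the gas phase that comes to 4.0 kcal/mol. Next comes a barrier in enthalpy above the reactant at its lowest located minimum at ωB97M-V/def2-TZVP//B3LYP-D3(BJ)/def2-SVP in the gas phase that comes to 3.5 kcal/mol. The free energy of activation is the free-energy difference between the saddle point and the reactant, the quantity that enters the rate of a step. Here you meet a barrier in free energy (harmonic, 1 atm) above the reactant at its lowest located minimum at ωB97M-V/def2-TZVP//B3LYP-D3(BJ)/def2-SVP in the gas phase that comes to 4.8 kcal/mol. The other standard state brings a barrier in free energy (harmonic, 1 M) above the reactant at its lowest located minimum at ωB97M-V/def2-TZVP//B3LYP-D3(BJ)/def2-SVP in the gas phase that comes to 4.8 kcal/mol. Treat the low modes differently and you reach a barrier in free energy (low modes after Grimme, 1 atm) above the reactant at its lowest located minimum at ωB97M-V/def2-TZVP//B3LYP-D3(BJ)/def2-SVP in the gas phase that comes to 4.5 kcal/mol. Your last stop on this road is a barrier in free energy (low modes after Grimme, 1 M) above the reactant at its lowest located minimum at ωB97M-V/def2-TZVP//B3LYP-D3(BJ)/def2-SVP in the gas phase that comes to 4.5 kcal/mol.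

What if you keep the geometries and change the method? On the geometries optimised at B3LYP-D3(BJ)/def2-SVP, the saddle point's and those of the minima on both sides, the barrier in electronic energy above the reactant at its lowest located minimum in the gas phase comes to 5.3 kcal/mol at B3LYP-D3(BJ)/def2-SVP, 4.6 kcal/mol at B3LYP/6-31G(d), 6.0 kcal/mol at B3LYP-D3(BJ)/def2-TZVP, 2.8 kcal/mol at PBE0-D3(BJ)/def2-TZVP and 4.2 kcal/mol at ωB97M-V/def2-TZVP. How far does each one stand from the level of the geometries? In electronic energy in the gas phase, the change from B3LYP-D3(BJ)/def2-SVP to B3LYP/6-31G(d)//B3LYP-D3(BJ)/def2-SVP moves the barrier, counted from the reactant at its lowest located minimum, by 0.7 kcal/mol, which counts as about the same. In electronic energy in the gas phase, the change from B3LYP-D3(BJ)/def2-SVP to B3LYP-D3(BJ)/def2-TZVP//B3LYP-D3(BJ)/def2-SVP moves the barrier, counted from the reactant at its lowest located minimum, by 0.7 kcal/mol, which counts as about the same. In electronic energy in the gas phase, the change from B3LYP-D3(BJ)/def2-SVP to PBE0-D3(BJ)/def2-TZVP//B3LYP-D3(BJ)/def2-SVP lowers the barrier, counted from the reactant at its lowest located minimum, by 2.5 kcal/mol.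

And a surrounding medium? Going from the gas phase to a conductor-like polarizable continuum model of acetonitrile at B3LYP-D3(BJ)/def2-SVP, in electronic energy, moves the barrier, counted from the reactant at its lowest located minimum, by 0.3 kcal/mol, which counts as about the same, and going from the gas phase to the SMD (solvation model based on density) continuum model of acetonitrile at B3LYP-D3(BJ)/def2-SVP, in electronic energy, moves the barrier, counted from the reactant at its lowest located minimum, by 0.4 kcal/mol, which counts as about the same. Likewise, going from the gas phase to a conductor-like polarizable continuum model of toluene at B3LYP-D3(BJ)/def2-SVP, in electronic energy, moves the barrier, counted from the reactant at its lowest located minimum, by 0.2 kcal/mol, which counts as about the same, and going from the gas phase to the SMD (solvation model based on density) continuum model of toluene at B3LYP-D3(BJ)/def2-SVP, in electronic energy, moves the barrier, counted from the reactant at its lowest located minimum, by 0.0 kcal/mol, which counts as about the same.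

Where does the step lead? The step has a reaction energy in electronic energy between the minima at the two ends of the path at ωB97M-V/def2-TZVP//B3LYP-D3(BJ)/def2-SVP in the gas phase that comes to 1.8 kcal/mol. The geometry's own level has a reaction energy in electronic energy between the minima at the two ends of the path at B3LYP-D3(BJ)/def2-SVP in the gas phase that comes to 2.7 kcal/mol. The calculation also holds a reaction energy in electronic energy between the separate, relaxed molecules of the two sides at ωB97M-V/def2-TZVP//B3LYP-D3(BJ)/def2-SVP in the gas phase that comes to 1.8 kcal/mol. The blind forecast of 1.0 kcal/mol for the reaction energy in electronic energy between the separate, relaxed molecules of the two sides at ωB97M-V/def2-TZVP//B3LYP-D3(BJ)/def2-SVP in the gas phase was 0.8 kcal/mol too low, which counts as a hit.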